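Start with the drawing: `O=[C:4]1[C@H:9]2C[C@H](c3ccccn3)[C@H:7]([CH:2]=[CH:6]2)[O:5]1>>O=[C:4]=[O:5].c1ccc([C@H]2C[CH:9]=[CH:6][CH:2]=[CH:7]2)nc1`. On the left, the carbonyl carbon C4 is bonded to the ring carbon C9 and to the oxygen O5, and O5 is bonded to C7. C4 and O5 therefore form a two-atom bridge across a six-membered carbon ring, from C9 to C7. On one side of that ring, C2 and C6 share the double bond and link C7 to C9. On the other side, the carbon next to C7 carries the pyridine ring, and a methylene group connects that carbon to C9.

To reach the right-hand side, C9-C4 breaks and C7-O5 breaks. O5-C4 rises to a double bond, and C4 and O5 leave as carbon dioxide. In the six-membered ring, C9-C6 and C2-C7 each rise to a double bond, while C6-C2 drops to a single bond. The pyridine ring stays where it was.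

As drawn, from left to right, this step is a retro-Diels-Alder loss of carbon dioxide from the bicyclic adduct of a 2-pyrone and an alkene.

The saddle point and the minima on both sides were optimised at B3LYP-D3(BJ)/def2-SVP in gas phase, and every other level here is a single point on those structures. How high is the saddle point? What is the energy balance between the two sides? How far do those numbers differ from level to level?

Unless the sentence names something else, read every energy as electronic energy at B3LYP-D3(BJ)/def2-SVP in the gas phase and every barrier as measured from the reactant at its lowest located minimum.

For breaking the two bonds, the calculation has a 31.7 kcal/mol barrier above the reactant at its lowest located minimum, in electronic energy at B3LYP-D3(BJ)/def2-SVP in the gas phase. The balance of the step comes to a reaction energy of -2.8 kcal/mol between the separate, relaxed molecules of the two sides, in electronic energy at B3LYP-D3(BJ)/def2-SVP in the gas phase.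

What happens when the dispersion term comes off? The saddle point then stands at a 31.7 kcal/mol barrier above the reactant at its lowest located minimum, in electronic energy at B3LYP/def2-SVP//B3LYP-D3(BJ)/def2-SVP in the gas phase. The step shows a reaction energy of -8.1 kcal/mol between the separate, relaxed molecules of the two sides, in electronic energy at B3LYP/def2-SVP//B3LYP-D3(BJ)/def2-SVP in the gas phase. At B3LYP-D3(BJ)/def2-SVP, in electronic energy, the D3(BJ) dispersion term moves the barrier, counted from the reactant at its lowest located minimum, by 0.0 kcal/mol: the two values count as about the same.

Now the basis set changes. Breaking the two bonds takes a 30.9 kcal/mol barrier above the reactant at its lowest located minimum, in electronic energy at B3LYP-D3(BJ)/6-31G(d)//B3LYP-D3(BJ)/def2-SVP in the gas phase, and the balance is a reaction energy of -1.2 kcal/mol between the separate, relaxed molecules of the two sides, in electronic energy at B3LYP-D3(BJ)/6-31G(d)//B3LYP-D3(BJ)/def2-SVP in the gas phase. In electronic energy in the gas phase, the change from B3LYP-D3(BJ)/def2-SVP to B3LYP-D3(BJ)/6-31G(d)//B3LYP-D3(BJ)/def2-SVP moves the barrier, counted from the reactant at its lowest located minimum, by 0.8 kcal/mol: the two values count as about the same.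

Next, the saddle point comes out at a 41.1 kcal/mol barrier above the reactant at its lowest located minimum, in electronic energy at M06-2X/6-31G(d)//B3LYP-D3(BJ)/def2-SVP in the gas phase, and the two sides stand at a reaction energy of 3.7 kcal/mol between the separate, relaxed molecules of the two sides, in electronic energy at M06-2X/6-31G(d)//B3LYP-D3(BJ)/def2-SVP in the gas phase. In electronic energy in the gas phase, the change from B3LYP-D3(BJ)/def2-SVP to M06-2X/6-31G(d)//B3LYP-D3(BJ)/def2-SVP raises the barrier, counted from the reactant at its lowest located minimum, by 9.4 kcal/mol.

Then come a 39.0 kcal/mol barrier above the reactant at its lowest located minimum, in electronic energy at ωB97X-D/def2-SVP//B3LYP-D3(BJ)/def2-SVP in the gas phase and a reaction energy of 0.4 kcal/mol between the separate, relaxed molecules of the two sides, in electronic energy at ωB97X-D/def2-SVP//B3LYP-D3(BJ)/def2-SVP in the gas phase. In electronic energy in the gas phase, the change from B3LYP-D3(BJ)/def2-SVP to ωB97X-D/def2-SVP//B3LYP-D3(BJ)/def2-SVP raises the barrier, counted from the reactant at its lowest located minimum, by 7.3 kcal/mol.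

Last, the same saddle point carries a 35.6 kcal/mol barrier above the reactant at its lowest located minimum, in electronic energy at ωB97X-D/6-311+G(d,p)//B3LYP-D3(BJ)/def2-SVP in the gas phase, and the step shows a reaction energy of -4.5 kcal/mol between the separate, relaxed molecules of the two sides, in electronic energy at ωB97X-D/6-311+G(d,p)//B3LYP-D3(BJ)/def2-SVP in the gas phase. In electronic energy in the gas phase, the change from B3LYP-D3(BJ)/def2-SVP to ωB97X-D/6-311+G(d,p)//B3LYP-D3(BJ)/def2-SVP raises the barrier, counted from the reactant at its lowest located minimum, by 3.9 kcal/mol.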